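`[CH2:7]=[S+:3][O-:5].C[C:1]#[C:6]c1cccc([N+](=O)[O-])c1`

What happens along the path when this sulfine meets this alkyne?

Let us take it slowly, and begin with the ring of five reacting atoms: C7, S3 and O5 from one partner, C1 and C6 from the other. The reaction as drawn is `[CH2:7]=[S+:3][O-:5].C[C:1]#[C:6]c1cccc([N+](=O)[O-])c1>>C[C:1]1=[C:6](c2cccc([N+](=O)[O-])c2)[O:5][S:3][CH2:7]1`. As drawn, from left to right, this step is a 1,3-dipolar cycloaddition of a sulfine (a thiocarbonyl oxide) to an alkyne.

The labels let us follow each atom through the step, so read the left side atom by atom. In `[CH2:7]=[S+:3][O-:5]`, S3 stands between the methylene carbon C7 and the oxygen O5, with a formal positive charge on S3 and a formal negative charge on O5. In `C[C:1]#[C:6]c1cccc([N+](=O)[O-])c1`, C1 carries the methyl group, C6 carries the benzene ring with its nitro group, and C1-C6 is drawn as a triple bond. On the right side, `C[C:1]1=[C:6](c2cccc([N+](=O)[O-])c2)[O:5][S:3][CH2:7]1`, the five atoms make one ring: C1 is joined to C7 and C6, C6 to O5, O5 to S3, and S3 to C7. The methyl group stays on C1 and the benzene ring stays on C6 from left to right. Two bonds form, C7-C1 and O5-C6. C7-S3 drops to a single bond, and C1-C6 is drawn double on this side.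

For the numbers below, unless something else is named, an energy here is an electronic energy at B3LYP-D3(BJ)/def2-SVP in the gas phase, and a barrier is counted from the complex of the two partners. Likewise, the bond orders are of Wiberg's kind, in the IAO basis. Keep your eye on the two new bonds from here on, and follow the path from the reactant end.

Where does the transition state lie? The transition state comes at 27% of the stretch of the path in which the bonds change, and judged by how far the bond changes have come, the transition state is early. Now read C7-C1 and O5-C6: at 26% of the stretch of the path in which the bonds change the electronic energy at B3LYP-D3(BJ)/def2-SVP in the gas phase is 20.1 kcal/mol above the complex of the two partners, with C7-C1 at 2.08 Å (bond order 0.40), O5-C6 at 2.54 Å (0.17). The calculation finds a barrier in electronic energy above the complex of the two partners at B3LYP-D3(BJ)/def2-SVP in the gas phase that comes to 20.1 kcal/mol. Beside it stands a barrier in electronic energy above the complex of the two partners at ωB97M-V/def2-TZVP//B3LYP-D3(BJ)/def2-SVP in the gas phase that comes to 27.3 kcal/mol.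

Do the two new bonds change together or one after the other? Along the path C7-C1 changes before O5-C6. Bond by bond, C7-C1 reaches half of its change at 30% of the stretch of the path in which the bonds change, and O5-C6 reaches half of its change at 66% of that stretch. The path has a single stage.

Then look again at C7-C1 and O5-C6: at 74% of the stretch of the path in which the bonds change the electronic energy at B3LYP-D3(BJ)/def2-SVP in the gas phase is 6.6 kcal/mol below the complex of the two partners, with C7-C1 at 1.55 Å (bond order 0.95), O5-C6 at 1.91 Å (0.65). Mind you, the point at 74% of that stretch is not the path's end: its energy stands 46.8 kcal/mol above the minimum at the product end of the path. The calculation gives a reaction energy in electronic energy between the minima at the two ends of the path at B3LYP-D3(BJ)/def2-SVP in the gas phase that comes to -53.4 kcal/mol. Oxidised sulfur needs a larger basis than def2-SVP. With the geometries unchanged, a better level, ωB97M-V/def2-TZVP, gives this step a reaction energy of -45.1 kcal/mol.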